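What do the drawn structures alone tell? The diene `Br[C:1]([CH:7]=[CH2:4])=[CH2:9]` carries a bromine on C1, an inner carbon of its four-carbon chain, and C4 and C9 are its two methylene ends. The aldehyde `C1CC1[CH:8]=[O:2]` bears a cyclopropyl ring on C8, the carbon joined to O2. In the product `Br[C:1]1=[CH:7][CH2:4][C@H:8](C2CC2)[O:2][CH2:9]1` the bonds C4-C8 and C9-O2 are new bonds, C7-C1 rises to a double bond, and C4-C7, C1-C9 and C8-O2 drop to single bonds. At the transition state the reacting atoms form a ring of six, in the endo shape.

How high should the climb be? The forecaster reasoned that bromine pulls electron density from the diene and would give the reaction scant help. It reasoned that an aldehyde with no acid at hand should be a reluctant partner, and that the cyclopropyl group would feed the carbonyl carbon and slow attack there. A fairly high barrier was expected. For the reaction energy the forecaster argued that trading two pi bonds for two sigma bonds should release energy, but that the strength of the carbonyl pi bond would keep the release below that of an all-carbon case.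

Before any number, what does it refer to? The convention is this: unless something else is named, an energy here is an electronic energy at ωB97M-V/def2-TZVP on geometries from B3LYP-D3(BJ)/def2-SVP in the gas phase, and a barrier is counted from the separated molecules. On that footing the saddle point stands at a 29.3 kcal/mol barrier in electronic energy above the separated molecules at ωB97M-V/def2-TZVP//B3LYP-D3(BJ)/def2-SVP in the gas phase. On the climb: the blind forecast of 26.0 kcal/mol for the barrier in electronic energy above the separated molecules at ωB97M-V/def2-TZVP//B3LYP-D3(BJ)/def2-SVP in the gas phase came out 3.3 kcal/mol too low. Across the whole step the calculation finds a reaction energy in electronic energy between the separate, relaxed molecules of the two sides at ωB97M-V/def2-TZVP//B3LYP-D3(BJ)/def2-SVP in the gas phase that comes to -25.5 kcal/mol. The blind forecast of -19.0 kcal/mol for the reaction energy in electronic energy between the separate, relaxed molecules of the two sides at ωB97M-V/def2-TZVP//B3LYP-D3(BJ)/def2-SVP in the gas phase came out 6.5 kcal/mol too high.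

Which kind of energy is meant? Zero-point energy is the vibrational energy that a molecule keeps even in its lowest state. With it included one has a 31.1 kcal/mol barrier in electronic energy with zero-point energy above the separated molecules at ωB97M-V/def2-TZVP//B3LYP-D3(BJ)/def2-SVP in the gas phase. For the enthalpy, going from electronic energy to enthalpy at B3LYP-D3(BJ)/def2-SVP in the gas phase moves the barrier, counted from the separated molecules, by 0.9 kcal/mol, which counts as about the same. The free energy comes next, with a 44.3 kcal/mol barrier in free energy (harmonic, 1 atm) above the separated molecules at ωB97M-V/def2-TZVP//B3LYP-D3(BJ)/def2-SVP in the gas phase. Treating the low modes differently leaves a 44.9 kcal/mol barrier in free energy (low modes after Grimme, 1 atm) above the separated molecules at ωB97M-V/def2-TZVP//B3LYP-D3(BJ)/def2-SVP in the gas phase, and changing the standard state as well leaves a 43.0 kcal/mol barrier in free energy (low modes after Grimme, 1 M) above the separated molecules at ωB97M-V/def2-TZVP//B3LYP-D3(BJ)/def2-SVP in the gas phase.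

And from where is the count taken? The two partners can meet in a complex, and from it the same saddle point means a 32.1 kcal/mol barrier in electronic energy above the complex of the two partners at ωB97M-V/def2-TZVP//B3LYP-D3(BJ)/def2-SVP in the gas phase.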